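How close can someone get to this barrier and this transition state from the drawn structures alone?

Start with what the forecaster had in front of it: the structures, the bonds that change, the level and the medium. It saw no number of the calculation. You can read the same drawing yourself, so here is the step: `COC(=O)c1ccc([C:5](=O)[O:2]/[CH:3]=[N:6]/C)cc1>>COC(=O)c1ccc([C:5](=O)[N:6](C)[CH:3]=[O:2])cc1`. As drawn, from left to right, this step is a Mumm rearrangement.

Go through the left side atom by atom. C5 is the carbonyl carbon attached to the benzene ring, and it is joined to O2. O2 is joined to C3, and C3 carries a double bond to N6, which bears a methyl group. A methyl ester group stands para on the ring. On the right side C5 is joined to N6, and C3 carries a double bond to O2. So N6-C5 forms and O2-C5 breaks, while C3-O2 rises to a double bond and C3-N6 drops to a single bond.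

Now follow the forecaster's thinking. The forecaster reasoned that C5 must travel from O2 to N6 in one concerted movement. It reasoned that the angles at C5 would be pinched and that N6 would have to attack off the ideal line. Those costs should push the barrier up. The forecaster expected relief from N6 as a reasonably good nucleophile. It expected the para ester group to make C5 more electrophilic. It also expected delocalization to stabilise the product strongly. The forecaster weighed these points and guessed a figure for the barrier.

The forecaster then turned to the geometry. It expected the two partial bonds to be of comparable length. It reasoned that N6-C5 would be slightly the longer of the two because bond formation would trail cleavage. The forecaster pictured C5 roughly midway between O2 and N6 and concluded that the transition state would be central.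

With that forecast in hand, let us turn to the calculation, beginning with the energy. The level is B3LYP-D3(BJ)/def2-SVP in the gas phase and the energies are given in electronic energy, unless something else is named; a barrier is counted from the reactant at its lowest located minimum. The calculation gives a barrier in electronic energy above the reactant at its lowest located minimum at B3LYP-D3(BJ)/def2-SVP in the gas phase that comes to 22.5 kcal/mol. The blind forecast of 28.0 kcal/mol for the barrier in electronic energy above the reactant at its lowest located minimum at B3LYP-D3(BJ)/def2-SVP in the gas phase came out 5.5 kcal/mol too high.

Next come the two bonds at the heart of the step. The saddle point on this path has a single imaginary frequency of 392i cm-1. The computed path carries the forming bond from N6-C5 at 1.91 Å at the transition state to N6-C5 at 1.42 Å at the product end of the path. The blind forecast of 1.85 Å for N6-C5 at the transition state came out 0.06 Å too short, which counts as a hit. The breaking bond starts from O2-C5 at 1.40 Å at the reactant end of the path and reaches O2-C5 at 1.81 Å at the transition state. The forecast of 1.80 Å for O2-C5 came out 0.01 Å too short, which counts as a hit.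

Lengths alone leave one question open, so we need a second measure. For that measure, the bond orders are of Wiberg's kind, in the IAO basis and the charges are IAO charges. The optimised structure has N6-C5 with a bond order of 0.42 at the transition state, along with O2-C5 with a bond order of 0.45. The two bonds of the middle carbon appear as C3-O2 with a bond order of 1.33 and C3-N6 with a bond order of 1.60.

Look next at the charges, one atom at a time. Oxygen comes with -0.34 e on O2 at the reactant end of the path and -0.43 e on O2 at the transition state. Nitrogen comes with -0.32 e on N6 at the reactant end of the path and -0.26 e on N6 at the transition state. The migrating carbon comes with 0.53 e on C5 at the reactant end of the path and 0.48 e on C5 at the transition state.

The motion at the saddle point gives one more view: of the stretching of the two forming and breaking bonds in the imaginary mode, N6-C5 makes up 43%, and of the stretching of the two forming and breaking bonds in the imaginary mode, O2-C5 makes up 57%.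

Finally, ask where the saddle point stands along the path. N6-C5 has covered 39% of the way to its product bond order at the transition state, and O2-C5 has covered 52% of the way to its product bond order. On average the two forming and breaking bonds stand at 45% of their change in bond order. The blind forecast that the transition state would be central holds: the transition state is central.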